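`Fc1ccc([C:6]([CH2:8][O:2][CH:7]=[CH2:4])=[CH2:1])cc1`

One bond has to be made and one has to be broken: C4-C1 forms and O2-C8 breaks. In the reactant `[CH2:4]=[CH:7][O:2][CH2:8][C:6](=[CH2:1])c1ccc(F)cc1` the reacting atoms lie in an open chain, running C1, C6, C8, O2, C7, C4. C1 is a methylene end doubly bonded to C6, and C6 bears the fluorinated benzene ring. C8 is a methylene group between C6 and the ether oxygen O2, and O2 carries the vinyl unit made of C7 and C4, with C4 as the other methylene end.

The two ends of this chain, C1 and C4, are the atoms that join, and the link between O2 and C8 in the middle of the chain is the one that goes. Four further bonds shift with them. C7-O2 rises to a double bond and C8-C6 rises to a double bond, while C4-C7 drops to a single bond and C6-C1 drops to a single bond. The product `[CH2:8]=[C:6]([CH2:1][CH2:4][CH:7]=[O:2])c1ccc(F)cc1` carries an aldehyde group at C7 and a methylene end at C8, with the chain now running C8, C6, C1, C4, C7, O2. No hydrogen moves, and the fluorinated ring stays on C6 on both sides.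

As drawn, from left to right, this step is a Claisen-type [3,3]-sigmatropic rearrangement of an allyl vinyl or allyl aryl ether, sulfide or amine. The calculation finds the reacting atoms in a ring of six atoms at the transition state, in a boat shape.

Where do the atoms of the two main bonds stand close to the reactant end? Each of C4-C1 and O2-C8 has a length and a bond order at every point of the path, and each point has its energy. Barriers are counted from the minimum at the reactant end of the path; unless something else is named they are given in electronic energy, in the gas phase, at B3LYP-D3(BJ)/def2-SVP. The bond orders are of Wiberg's kind, in the IAO basis. Along the path, at 4% of the stretch of the path in which the bonds change the electronic energy at B3LYP-D3(BJ)/def2-SVP in the gas phase is 16.7 kcal/mol above the minimum at the reactant end of the path, with C4-C1 at 2.71 Å (bond order 0.04), O2-C8 at 1.49 Å (0.87).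

Where on the path does the transition state lie, and how high is it? The place to look now is the top of the climb, with the same two bonds in view. The transition state lies at 42% of the stretch of the path in which the bonds change. At 42% of the stretch of the path in which the bonds change the electronic energy at B3LYP-D3(BJ)/def2-SVP in the gas phase is 31.0 kcal/mol above the minimum at the reactant end of the path, with C4-C1 at 2.38 Å (bond order 0.31), O2-C8 at 1.93 Å (0.43). The climb comes out as a barrier of 31.0 kcal/mol in electronic energy above the minimum at the reactant end of the path at B3LYP-D3(BJ)/def2-SVP in the gas phase. The second level gives a barrier of 36.0 kcal/mol in electronic energy above the minimum at the reactant end of the path at ωB97M-V/def2-TZVP//B3LYP-D3(BJ)/def2-SVP in the gas phase. Judged by how far the bond changes have come, the transition state is central.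

Do the two bonds change in one go, or one after the other? The shape of the profile comes in here. The path has a single stage. The bonds themselves can be followed one at a time. O2-C8 is half changed at 39% of the stretch of the path in which the bonds change, and C4-C1 is half changed at 55% of that stretch. At the transition state, C4-C1 is less advanced than O2-C8.

What is there to see on the far side of the saddle point? The new link between C4 and C1 and the old one between O2 and C8 are the two to read once more. Then, at 99% of the stretch of the path in which the bonds change the electronic energy at B3LYP-D3(BJ)/def2-SVP in the gas phase is 0.2 kcal/mol above the minimum at the reactant end of the path, with C4-C1 at 1.66 Å (bond order 0.92), O2-C8 at 2.40 Å (0.04). The point at 99% of that stretch is not the path's end: its energy stands 13.3 kcal/mol above the minimum at the product end of the path. The step has a reaction energy of -13.1 kcal/mol in electronic energy between the minima at the two ends of the path at B3LYP-D3(BJ)/def2-SVP in the gas phase.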